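In `CO[C:6]([CH-:8][N+:1]#[C:3]C)=[C:9](C)[CH3:10]>>CO/[C:6](=[CH:8]/[N:1]=[CH:3]/C)[C:9](C)=[CH2:10]`, the bond H10-C3 has to be made and the bond H10-C10 has to be broken. The step drawn here, read from left to right, is a [1,6] shift of hydrogen from a methyl group, cis to the dipole on the far carbon of the vinyl group, to the nitrile carbon of a C-vinyl nitrile ylide, giving a 2-azatriene. In the reactant, N1 carries the formal positive charge and C8 the formal negative charge, and C8 bears one hydrogen and is bonded to N1 and to C6. The nitrile carbon C3 bears a methyl group and, as drawn, has no hydrogen. C6 carries a methoxy group and is double-bonded to C9. C9 carries two methyl groups, and the carbon of one of them is C10, which holds H10. H10 passes from C10 to C3. C3 then has a hydrogen, a methyl group and N1 as its neighbours, and its triple bond to that nitrogen is drawn as a double bond in the product. No formal charge remains in the product. C10 is left as a methylene end, as C10-C9 rises to a double bond. C6-C8 also rises to a double bond, and C9-C6 drops to a single bond. A barrier is counted from the reactant at its lowest located minimum; nothing was optimised in a solvent model: the gas-phase geometries are kept, and the energy in such a model is computed on them as they are; all barriers rest on electronic energies from B3LYP-D3(BJ)/def2-SVP. For this step the calculation gives a barrier of 13.3 kcal/mol in the gas phase and of 13.9 kcal/mol in a conductor-like polarizable continuum model of acetonitrile; that makes a shift of +0.6 kcal/mol. In the class as counted, 166 steps, the median shift of the barrier is +1.2 kcal/mol; eight of ten lie between +0.8 kcal/mol and +1.5 kcal/mol; this step is one of the counted; it lies below that span. When a further step of the class is taken up, the barrier in the gas phase plus 1.2 kcal/mol serves as the estimate of the one in the conductor-like model of acetonitrile; the margin on that is 0.4 kcal/mol, the farthest that the span runs from its median; the margin is on the shift alone, not on how true the continuum model is. Worked through for this step, 13.3 kcal/mol plus 1.2 kcal/mol equals 14.5 kcal/mol; in the conductor-like model of acetonitrile the calculation finds 13.9 kcal/mol; the two lie 0.6 kcal/mol apart, outside the margin; with nothing added the gap would be the same, 0.6 kcal/mol.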